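Bonds to sort out in `C[CH:8]([O:3]O)[CH2:1][CH2:7]O>>C[CH:8]=[CH2:1].O[O:3][CH2:7]O`: C7-O3 has to be made, C7-C1 and C8-O3 have to be broken. This step is classed by the bonds that change in it: a carbon-oxygen bond forms, a carbon-carbon bond breaks, a carbon-oxygen bond breaks and a carbon-carbon single bond becomes a double bond; the other members are steps that start from one molecule, taken from two public data sets and computed anew, that share this pattern. For the class it counts which bonds change and which of them share an atom, nothing else in the molecule; no member has more than 10 non-hydrogen atoms.

The reactant, `C[CH:8]([CH2:1][CH2:7]O)[O:3]O`, is an open chain of four carbons with two oxygen groups on it. Reading from the methyl end, the methyl carbon is bonded to C8, then come C1 and C7. C8 carries the methyl group, one hydrogen and the hydroperoxide group, which is bound through O3. O3 carries the outer oxygen of that group, and the outer oxygen has its hydrogen. C1 is a plain methylene between C8 and C7. C7 is the methylene at the end of the chain and carries a hydroxyl group. O3 and C7 start out unbonded, with C8 and C1 standing between them. At the saddle point the reacting atoms O3, C8, C1 and C7 form a ring of four atoms. One molecule comes apart into two. In propene, `[CH2:1]=[CH:8]C`, C8-C1 is the new double bond, with C1 now a terminal methylene. In hydroxymethyl hydroperoxide, `O[CH2:7][O:3]O`, C7-O3 is the new bond, and C7 now bears both the hydroxyl group and the hydroperoxide group.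

Both barriers are electronic energies in the gas phase, counted from the minimum at the reactant end of the path, on geometries from B3LYP-D3(BJ)/def2-SVP. At B3LYP-D3(BJ)/def2-SVP this step's barrier is 85.2 kcal/mol, at ωB97M-V/def2-TZVP 93.5 kcal/mol: a move by +8.3 kcal/mol. Over 343 steps of the class, computed alike, that change has a median of +3.6 kcal/mol; its middle eight tenths run from +0.9 kcal/mol to +6.6 kcal/mol: this step lies over the upper end of that span. For a next step computed alike expect the barrier at ωB97M-V/def2-TZVP within 3.0 kcal/mol of its barrier at B3LYP-D3(BJ)/def2-SVP plus the class's median: of the steps counted, eight of ten or more bear that out. For this step the sum of 85.2 kcal/mol and the median is 88.8 kcal/mol; the barrier at ωB97M-V/def2-TZVP is 93.5 kcal/mol, 4.7 kcal/mol away, outside the allowance; without the median the distance is 8.3 kcal/mol. This step is one of the 343 steps counted.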